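`CO[C:3](=[O:1])[CH-:4][N+:7]#[C:6]c1ccc(F)cc1>>CO[c:3]1[o:1][c:6](-c2ccc(F)cc2)[n:7][cH:4]1`

`CO[C:3](=[O:1])[CH-:4][N+:7]#[C:6]C(F)(F)F>>CO[c:3]1[o:1][c:6](C(F)(F)F)[n:7][cH:4]1`

Each of the two reactions drawn here, read from left to right, is a ring closure of a C-acyl nitrile ylide to an oxazole.

The single change between the two structures is the group on C6: the 4-fluorophenyl member carries a benzene ring with fluorine para to the point of attachment, the trifluoromethyl member a carbon bearing three fluorine atoms. Everything else is common to both. Each reactant is a methyl ester whose carbonyl carbon C3 holds the oxygen O1 and is bonded to C4, a carbon with one hydrogen and a formal negative charge. C4 is joined to N7, which bears a formal positive charge and is triple-bonded to C6. In both reactions the new bond C6-O1 forms, and no bond breaks as drawn. This bond closes a five-membered ring of O1, C3, C4, N7 and C6. The other drawn changes lie within that ring: C3-O1 drops to a single bond, C4-C3 rises to a double bond, and C6-N7 goes from triple to double. The changed group sits directly on C6, a reacting atom that gains a bond. The products are neutral oxazoles carrying the methoxy group on C3 and the 4-fluorophenyl or trifluoromethyl group on C6.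

One set of geometries, from B3LYP-D3(BJ)/def2-SVP, serves both kinds of energy, and the harmonic frequencies come from there too; every barrier below is computed at B3LYP-D3(BJ)/def2-SVP in the gas phase; at 1.0 kcal/mol or less a gap counts as too close to call; for either member a barrier is the height above the reactant at its lowest located minimum; for the free energies every molecule counts as an ideal gas at 1 atm and 298.15 K. The 4-fluorophenyl member comes to a barrier of 7.1 kcal/mol in electronic energy, the trifluoromethyl member to one of 8.4 kcal/mol: the two lie 1.3 kcal/mol apart, and the 4-fluorophenyl member has the lower barrier. In free energy the barrier is 7.9 kcal/mol for the 4-fluorophenyl member and 10.0 kcal/mol for the trifluoromethyl member; the 4-fluorophenyl member's is the lower by 2.1 kcal/mol. From electronic energy to free energy the 4-fluorophenyl member's barrier moves by +0.8 kcal/mol and the trifluoromethyl member's by +1.6 kcal/mol: the gap (the trifluoromethyl member's barrier less the 4-fluorophenyl member's) goes from +1.3 kcal/mol to +2.1 kcal/mol and so moves by 0.8 kcal/mol. Among 39 counted pairs that 40 reactions of the class form, a single barrier moves by a median of 0.8 kcal/mol, the gap of a pair by a median of 0.4 kcal/mol, signs left aside; eight of ten gaps stay within 0.9 kcal/mol; among the 22 pairs with a called gap in electronic energy the order is the same in free energy for 16, the other way round for none and too close to call for 6; the count takes in this pair too. With a further pair of the class in view, the gap in electronic energy stands for the gap in free energy, give or take 0.9 kcal/mol in eight cases of ten; a single barrier is another matter: its median move, 0.8 kcal/mol, is at least twice the gap's, 0.4 kcal/mol; these numbers leave aside how near the harmonic treatment comes to the truth. With 0.8 kcal/mol, the move of this pair's gap lies within the allowance of 0.9 kcal/mol; the pair's order holds: the 4-fluorophenyl member has the lower barrier in electronic energy and in free energy.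

How often such an estimate holds was counted on some computed cases of the class; for further cases it may hold less often.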